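The forecaster's first thought went to the five-membered ring in this drawing: `COC[C:7]1=[C:1](C(C)(C)C)[O:3][C:8](=[O:5])[C:2]1=[O:6]>>COC[C:7]([C:1](C(C)(C)C)=[O:3])=[C:2]=[O:6].[C-:8]#[O+:5]`.

As drawn, from left to right, this step is a loss of carbon monoxide from a furan-2,3-dione to an alpha-oxoketene.

What do the structures show? C8 carries O5 and is bonded to O3 and C2 in the ring. C1 bears the tert-butyl group and C7 bears the methoxymethyl group. Two bonds break, O3-C8 and C8-C2, and C8 leaves with O5 as carbon monoxide, with C8-O5 rising to a triple bond. In the open chain, C2-C7 rises to a double bond and C7-C1 drops to a single bond. O3-C1 rises to a double bond, which leaves a ketone on C1 joined through C7 to the ketene carbon C2.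

How far should each breaking bond stretch? The forecaster reasoned that the bond between the two carbonyl carbons was the weakest link in the ring. That bond should be stretched a long way at the transition state. The forecaster judged O3-C8 to be a genuine ester bond strengthened by lone-pair donation from oxygen. That bond should be only moderately stretched at the same point.

What should the transition state look like as a whole? The forecaster concluded that it would be central because one bond would be nearly broken, the other only partly and the ketene half formed.

What should the barrier be? The forecaster assumed that moderate heating would be enough for this step, and it inferred the height of the barrier from that.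

Now the calculation, starting with the shape of the path. The path has a single stage. The transition state on it has a single imaginary frequency of 197i cm-1.

What happens to the ester-type link? The ring starts with O3-C8 measuring 1.38 Å at the reactant end of the path, and the transition state has O3-C8 measuring 2.12 Å at the transition state. The forecast of 1.72 Å for O3-C8 is 0.40 Å shorter than the calculated value.

And the link between the two carbonyl carbons? The ring starts with C8-C2 measuring 1.55 Å at the reactant end of the path, and the transition state has C8-C2 measuring 2.17 Å at the transition state. The forecast of 2.25 Å for C8-C2 is 0.08 Å longer than the calculated value and counts as a hit.

How far has the electronic structure come at that point? Charges are IAO charges and bond orders are Wiberg bond orders in the IAO basis, at B3LYP-D3(BJ)/def2-SVP. The two breaking bonds stand at an O3-C8 bond order of 0.21 at the transition state and a C8-C2 bond order of 0.29. The departing carbon monoxide shows a C8-O5 bond order of 2.41. In the chain that remains, the calculation has an O3-C1 bond order of 1.65, a C2-C7 bond order of 1.46 and a C7-C1 bond order of 1.15.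

What do the charges on the ring atoms do? The leaving carbon C8 carries 0.47 e on C8 at the reactant end of the path and 0.24 e on C8 at the transition state. O3 carries -0.32 e on O3 at the reactant end of the path and -0.41 e on O3 at the transition state.

Where does the transition state lie on the path? O3-C8 has made 79% of its change in bond order, and C8-C2 has made 67% of its change in bond order. On average the two breaking bonds stand at 73% of their change in bond order. The two bonds show a synchronicity of 0.92 at the transition state. The blind forecast that the transition state would be central does not hold: the saddle point is late.

The last question is the energy. Unless something else is named, an energy here is a free energy (harmonic, 1 atm) at ωB97X-D/def2-SVP on geometries from B3LYP-D3(BJ)/def2-SVP in the gas phase, and a barrier is counted from the minimum at the reactant end of the path. The whole step carries a reaction energy of 15.7 kcal/mol in free energy (harmonic, 1 atm) between the minima at the two ends of the path at ωB97X-D/def2-SVP//B3LYP-D3(BJ)/def2-SVP in the gas phase. The climb to the transition state is a barrier in free energy (harmonic, 1 atm) above the minimum at the reactant end of the path at ωB97X-D/def2-SVP//B3LYP-D3(BJ)/def2-SVP in the gas phase that comes to 35.4 kcal/mol. The blind forecast of 31.0 kcal/mol for the barrier in free energy (harmonic, 1 atm) above the minimum at the reactant end of the path at ωB97X-D/def2-SVP//B3LYP-D3(BJ)/def2-SVP in the gas phase lies 4.4 kcal/mol under the calculated value. For steps of this kind the more reliable ωB97M-V/def2-TZVP puts the reaction energy about 8 kcal/mol lower than ωB97X-D/def2-SVP does, which would make it about +8 kcal/mol in free energy for this step. For steps of this kind ωB97M-V/def2-TZVP puts the barrier about 6 kcal/mol lower than ωB97X-D/def2-SVP does.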